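In the reaction `COC(OC)[N+:4]([BH-:1](C)C)=[CH2:9]>>COC(OC)[N:4]([B:1](C)C)[CH3:9]`, the bond H1-C9 has to be made and the bond B1-H1 has to be broken. The step drawn here, read from left to right, is a hydride shift from boron to carbon in the Lewis adduct of a borane and an imine. The step starts from the Lewis adduct of the borane and the imine, and the B-N bond stays; the saddle point and the path are computed here for that adduct alone, in the gas phase. The reactant, `[CH2:9]=[N+:4]([BH-:1](C)C)C(OC)OC`, is a neutral molecule with two formal charges on neighbouring atoms: N4 carries the positive charge and B1 the negative one. Boron atom B1 is four-coordinate and bears two methyl groups, the hydrogen H1 and N4. N4 has three neighbours: B1, the methylene carbon C9, joined to it by a double bond, and a carbon atom that bears two methoxy groups and one hydrogen. C9 carries two hydrogens and is the carbon that receives H1. The atoms H1, B1, N4 and C9 form an open chain in that order, and H1 passes from one end of it to the other. The product is `COC(OC)[N:4]([CH3:9])[B:1](C)C`. C9-N4 drops to a single bond, and C9 is now a methyl group on N4, with the former H1 among its three hydrogens. B1 is three-coordinate, bearing two methyl groups and N4, and both formal charges are gone. On geometries from B3LYP-D3(BJ)/def2-SVP throughout: electronic energies in the gas phase, with barriers from the reactant at its lowest located minimum. From B3LYP/def2-SVP to B3LYP-D3(BJ)/def2-SVP this step's barrier goes from 27.9 kcal/mol to 27.6 kcal/mol: by -0.3 kcal/mol. For that change the class's median is 0.0 kcal/mol over 108 steps computed alike; eight of ten lie between -0.5 kcal/mol and +0.6 kcal/mol; this step lies inside that span. A small median move, 0.0 kcal/mol: the allowance is what to mind; take what B3LYP/def2-SVP gives for the barrier of a next step computed alike, add the class's median, and the result estimates the B3LYP-D3(BJ)/def2-SVP barrier within an allowance of 0.6 kcal/mol: for eight of ten or more of the counted steps the allowance was enough. Left as it stands, this step's 27.9 kcal/mol at B3LYP/def2-SVP lies 0.3 kcal/mol from its barrier at B3LYP-D3(BJ)/def2-SVP; the sum with the median is 27.9 kcal/mol, 0.3 kcal/mol the distance left: within the allowance. This step belongs to the 108 steps counted.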